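Start with what sits on the reacting atoms in `O=[C:3]1[CH2:1][C@@H:7](c2ccccc2F)[O:8]1>>O=[C:3]=[O:8].Fc1ccccc1[CH:7]=[CH2:1]`: C7 carries one hydrogen and an aryl ring with fluorine on the ring carbon next to the point of attachment, C1 carries two hydrogens, C3 carries a carbonyl oxygen, and O8 carries nothing beyond its two ring bonds. As drawn, from left to right, this step is a loss of carbon dioxide from a beta-lactone ([2+2] cycloreversion to an alkene). The reactant, `O=[C:3]1[CH2:1][C@@H:7](c2ccccc2F)[O:8]1`, is a four-membered ring of three carbons and one oxygen. Going round it, O8 is bonded to C3, C3 to C1, C1 to C7 and C7 back to O8. C3, O8 and the carbonyl oxygen make up the ester group of the lactone, so C3 is bonded to two oxygens. C1 is the methylene between the carbonyl carbon and C7. C7 is the one stereocentre in the molecule, drawn as a single enantiomer, and it is a benzylic carbon that also bears the ring oxygen. The fluorine stands on none of the labelled atoms, and three bonds separate it from C7. Four bonds between labelled atoms change. C1-C3 breaks, and C7-O8 breaks. These two bonds are opposite each other in the ring, so the ring opens into two fragments: C3 with O8, and C1 with C7. C1-C7 rises to a double bond, and O8-C3 rises to a double bond. Nothing enters from outside, and one molecule gives two. The new molecules are `O=[C:3]=[O:8]`, where C3 has two double bonds to oxygen, and `[CH2:1]=[CH:7]c1ccccc1F`, where C7 bears the aryl ring and one hydrogen on a new double bond to C1, now a terminal methylene. C7 is no longer a stereocentre. Counted from the reactant at its lowest located minimum; in this class one molecule passes through the saddle point; all at B3LYP-D3(BJ)/def2-SVP, geometries and harmonic frequencies too, as an ideal gas at 298.15 K and 1 atm. From electronic to Gibbs free energy a barrier adds three changes: zero-point energy, thermal enthalpy, and entropy times minus the temperature. The barrier goes from 32.9 kcal/mol in electronic energy to 30.0 kcal/mol in free energy: by -2.9 kcal/mol. One molecule keeps its translation and nearly all its rotation: the entropy term alone comes to -0.9 kcal/mol. Four in five of 170 counted reactions of the class show a correction from -3.4 kcal/mol to -2.3 kcal/mol, median -2.9 kcal/mol; here it lies inside that range. A margin of 0.6 kcal/mol around the electronic barrier less 2.9 kcal/mol took in at least four in five of these reactions: keep it for a further reaction. Here: 30.0 kcal/mol with the median correction, 30.0 kcal/mol by the calculation: 0.0 kcal/mol apart, inside the margin. With the geometries unchanged, a better level, ωB97M-V/def2-TZVP, gives this step an electronic barrier of 40.0 kcal/mol.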